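On seeing `C/C(Br)=[C:4]1/[CH2:9][C:5](=O)[O:6]1>>CC(Br)=[C:4]=[O:6].O=[C:5]=[CH2:9]`, the forecaster thought of a four-membered ring that should open along two bonds and fall into two ketenes. The step drawn here, read from left to right, is a [2+2] cycloreversion of a 4-alkylidene beta-lactone to two ketenes.

Let us stay with the drawing for a moment, here at the board, and read it slowly. The ring holds C4, C9, C5 and O6. C5 carries the carbonyl oxygen, C9 is a plain methylene, and C4 bears an exocyclic double bond to a carbon with a bromine and a methyl group. The bonds that break are C9-C4 and C5-O6. What remains of the ring are the two links C9-C5 and O6-C4, and each of them rises to a double bond. On the right we see the fragments: C5 and C9 make up the parent ketene `C=C=O`, while C4 and O6 end up in the ketene `CC(Br)=C=O`, which keeps the bromine and the methyl group.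

Now we follow the forecaster's reasoning toward a height and a shape. The forecaster reasoned that the carbon-oxygen bond would be the weaker and more polar of the two breaking bonds. It expected C5-O6 to stretch further at the transition state than C9-C4. The forecaster argued that the exocyclic double bond at C4 should help, in the mistaken belief that the growing ketene unit would conjugate with the bromovinyl group, whose double bond in fact becomes part of the ketene itself. Still, the forecaster judged that two reactive ketenes would lie well above the lactone. It concluded that the barrier should come out somewhat below that of a plain beta-lactone. The forecaster reasoned that products lying above the reactant would place the transition state late on the path. That late saddle should already have a long C5-O6 and a stretched C9-C4.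

With that on the board, we turn to the calculation, and we need a common footing for its energies. Unless something else is named, an energy here is an electronic energy at M06-2X/def2-TZVP on geometries from B3LYP-D3(BJ)/def2-SVP in the gas phase, and a barrier is counted from the minimum at the reactant end of the path. How high is the saddle above the lactone? The calculation gives a 48.8 kcal/mol barrier in electronic energy above the minimum at the reactant end of the path at M06-2X/def2-TZVP//B3LYP-D3(BJ)/def2-SVP in the gas phase. The blind forecast of 41.0 kcal/mol for the barrier in electronic energy above the minimum at the reactant end of the path at M06-2X/def2-TZVP//B3LYP-D3(BJ)/def2-SVP in the gas phase came out 7.8 kcal/mol too low. For the whole fragmentation we write down a reaction energy in electronic energy between the minima at the two ends of the path at M06-2X/def2-TZVP//B3LYP-D3(BJ)/def2-SVP in the gas phase that comes to 30.0 kcal/mol.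

Now to the saddle point itself, which we sketch next to the ring. The optimised structure has a single imaginary frequency of 267i cm-1. We take the lengths one bond at a time. For the carbon-carbon bond in the ring we note C9-C4 at 1.50 Å at the reactant end of the path and C9-C4 at 1.61 Å at the transition state. The forecast of 1.90 Å for C9-C4 came out 0.29 Å too long. For the carbon-oxygen bond we note C5-O6 at 1.40 Å at the reactant end of the path and C5-O6 at 2.45 Å at the transition state. The forecast of 2.20 Å for C5-O6 came out 0.25 Å too short.

Lengths tell us where the atoms stand, and we still want to know how far each bond has come. For that question we use bond orders, and by bond order is meant the Wiberg bond order in the IAO basis, by charge the IAO charge, at B3LYP-D3(BJ)/def2-SVP. The saddle point carries a bond order of 0.77 for C9-C4 at the transition state and a bond order of 0.14 for C5-O6. The two links that remain come with a bond order of 1.18 for C9-C5 and a bond order of 1.43 for O6-C4. Counted as progress along each breaking bond, C9-C4 has made 24% of its change in bond order, and C5-O6 has made 86% of its change in bond order. We look at the motion across the saddle as well. Of the stretching of the two breaking bonds in the imaginary mode, C5-O6 makes up 91%. Then we ask where the saddle stands on the path as a whole. On average the two breaking bonds stand at 55% of their change in bond order at the transition state. The blind forecast that the transition state would be late does not hold: this is a central transition state.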